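`N/[CH:7]=[C:6](\N)[N:1]=[O:4]`

Four bonds carry this step. C7-O4 forms, and with it a ring closes; C6-C7 drops to a single bond, C6-N1 rises to a double bond, and N1-O4 drops to a single bond. The starting material `N/[CH:7]=[C:6](\N)[N:1]=[O:4]` holds a nitroso group, N1 and O4, on C6, and C6 is joined by a double bond to C7. Each of the two carbon atoms bears an amino group. In the product `N[CH:7]1[O:4][N:1]=[C:6]1N` the oxygen atom O4 is bonded to C7, so that C7, O4, N1 and C6 make up the ring. At the saddle point the reacting atoms form a ring of four atoms, the same four.

The saddle point and the minima on both sides of it were located at B3LYP-D3(BJ)/def2-SVP in the gas phase; each further level enters as a single point on those geometries. Two questions are open. How high is the barrier to this ring closure, and how much does the number move when the level is changed? As to convention, barriers are counted from the minimum at the reactant end of the path; unless something else is named they are given in electronic energy, in the gas phase, at B3LYP-D3(BJ)/def2-SVP.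

For the geometry's own level the calculation gives a 21.3 kcal/mol barrier in electronic energy above the minimum at the reactant end of the path at B3LYP-D3(BJ)/def2-SVP in the gas phase. With the dispersion term left out, the calculation gives a 21.3 kcal/mol barrier in electronic energy above the minimum at the reactant end of the path at B3LYP/def2-SVP//B3LYP-D3(BJ)/def2-SVP in the gas phase. Next in the series, the calculation gives a 22.8 kcal/mol barrier in electronic energy above the minimum at the reactant end of the path at M06-2X/def2-TZVP//B3LYP-D3(BJ)/def2-SVP in the gas phase. The series ends with a 20.3 kcal/mol barrier in electronic energy above the minimum at the reactant end of the path at ωB97M-V/def2-TZVP//B3LYP-D3(BJ)/def2-SVP in the gas phase.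

What lies at the product end of the path? For the geometry's own level the calculation gives a reaction energy in electronic energy between the minima at the two ends of the path at B3LYP-D3(BJ)/def2-SVP in the gas phase that comes to 2.8 kcal/mol. Leaving the dispersion term out, the calculation gives a reaction energy in electronic energy between the minima at the two ends of the path at B3LYP/def2-SVP//B3LYP-D3(BJ)/def2-SVP in the gas phase that comes to 2.5 kcal/mol. The third level yields a reaction energy in electronic energy between the minima at the two ends of the path at M06-2X/def2-TZVP//B3LYP-D3(BJ)/def2-SVP in the gas phase that comes to -2.6 kcal/mol. The fourth yields a reaction energy in electronic energy between the minima at the two ends of the path at ωB97M-V/def2-TZVP//B3LYP-D3(BJ)/def2-SVP in the gas phase that comes to -4.0 kcal/mol.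

There remain the shifts of the barrier, taken in the same order of levels. According to the calculation, at B3LYP-D3(BJ)/def2-SVP, in electronic energy, the D3(BJ) dispersion term moves the barrier, counted from the minimum at the reactant end of the path, by 0.0 kcal/mol, which counts as about the same. For the third level the calculation finds that, set against B3LYP-D3(BJ)/def2-SVP, M06-2X/def2-TZVP//B3LYP-D3(BJ)/def2-SVP raises the barrier, counted from the minimum at the reactant end of the path, by 1.5 kcal/mol, both in electronic energy in the gas phase. For the fourth it finds that, set against B3LYP-D3(BJ)/def2-SVP, ωB97M-V/def2-TZVP//B3LYP-D3(BJ)/def2-SVP moves the barrier, counted from the minimum at the reactant end of the path, by 1.0 kcal/mol, which counts as about the same, both in electronic energy in the gas phase.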